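What can I read off this step from its structures alone?

Start with the drawing: `COc1cccc([CH2:8][CH2:6][S@+:4](C)[CH2-:2])c1>>C[S:4][CH3:2].COc1cccc([CH:8]=[CH2:6])c1`. The left side is one molecule, `[CH2-:2][S@@+:4](C)[CH2:6][CH2:8]c1cccc(OC)c1`. Sulfur S4 bears a positive formal charge, and the methylene carbon C2 bonded to it bears a negative one. C8, the benzylic carbon, bears the aromatic ring, whose methoxy group stands meta to the point of attachment.

As drawn, from left to right, this step is an alpha',beta elimination of a free sulfonium ylide over five centres, the ylide carbon taking the beta hydrogen, giving an alkene and a sulfide.

Take the atoms one at a time. C2 is the carbanion end of the ylide, and H8 is one of the two hydrogens on C8. C6 is the methylene carbon between S4 and C8.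

The right side is two neutral molecules. One is dimethyl sulfide, `C[S:4][CH3:2]`, which holds S4 and C2, and C2 is now a methyl group carrying the former H8. The other is the alkene `[CH2:6]=[CH:8]c1cccc(OC)c1`, which holds C8 and C6, with C6 as its methylene end and C8 bearing a single hydrogen.

One new bond stands on the product side: H8-C2 forms. Two bonds are gone: H8-C8 breaks and C6-S4 breaks. C8-C6 rises to a double bond. S4 ends with two carbon neighbours in place of three, and the stereocentre drawn at S4 is gone. Both formal charges of the ylide are gone as well.

For both reaction energies the reactant side's energy is taken off the product side's: a difference between the separate, relaxed molecules of the two sides; energies, geometries and harmonic frequencies alike come from B3LYP-D3(BJ)/def2-SVP, gas phase; throughout this class one molecule becomes two; 298.15 K, every species an ideal gas at 1 atm. This step has an electronic reaction energy of -33.4 kcal/mol; in free energy it stands at -46.8 kcal/mol: a correction of -13.4 kcal/mol. One molecule ends as two, so vibration has turned into free motion: the entropy term alone comes to -12.4 kcal/mol; the rest of the correction, -1.0 kcal/mol, is zero-point energy and thermal enthalpy. Leaving the class aside and counting all 8,144 computed steps in which one molecule becomes two, none larger than 24 non-hydrogen atoms, the corrections have their median at -15.1 kcal/mol; -17.1 kcal/mol to -13.3 kcal/mol holds four in five; for a step whose class is not counted, that gives: electronic reaction energy less 15.1 kcal/mol, margin 2.0 kcal/mol. That margin comes from the steps counted, most of which lose a small molecule, and does not hold for every class: many steps that split a molecule take off about 18 kcal/mol. Among 50 counted steps of this class the median correction is -12.9 kcal/mol; -13.6 kcal/mol to -11.8 kcal/mol holds four in five; this step's own correction lies inside that range. Knowing the class sharpens the estimate: take 12.9 kcal/mol off the electronic reaction energy of a further step to reach the one in free energy, margin 1.1 kcal/mol, as far as that range reaches from the median; what the margin covers is the correction's spread, not the error of a reaction energy. For this step the count of molecules alone leads to -48.5 kcal/mol, the calculation to -46.8 kcal/mol: a gap of 1.7 kcal/mol, inside the count's margin of 2.0 kcal/mol. With the class known, -33.4 kcal/mol less 12.9 kcal/mol comes to -46.3 kcal/mol, which leaves 0.5 kcal/mol to the computed -46.8 kcal/mol, inside the class's margin of 1.1 kcal/mol; on this step the class's rule is the closer of the two.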